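`C[C@@H:3]1[CH2:6][C:5](CC#N)=[N:4]1>>C/[CH:3]=[N:4]/[C:5](CC#N)=[CH2:6]`

`COc1ccc([C:5]2=[N:4][C@@H:3](C)[CH2:6]2)cc1>>COc1ccc([C:5](/[N:4]=[CH:3]/C)=[CH2:6])cc1`

The two reactions shown share their class: either one, taken from left to right as drawn, is a four-electron ring opening of a 1-azetine.

The cyanomethyl member and the 4-methoxyphenyl member share one four-membered ring on the left-hand side, made up of C3, N4, C5 and C6. In that ring C3 carries a methyl group and one hydrogen, C6 is a ring methylene, and N4 is joined to C5 by a double bond. On the right-hand side of each reaction the ring is gone, and an open chain stands in its place, with C3, N4, C5 and C6 in a row and C6 as a methylene end. C6-C3 breaks, and those two atoms share no bond on the right-hand side. N4-C3 rises to a double bond, C6-C5 rises to a double bond, and C5-N4 drops to a single bond. The one group that is changed sits on C5 on both sides, and C5 is an atom whose bonds change. In the cyanomethyl member a methylene carbon is bonded to C5 and carries the cyano group, which stands one carbon away from C5. In the 4-methoxyphenyl member C5 carries a benzene ring directly, and the methoxy group stands on the ring carbon opposite that attachment.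

Either member's reaction energy is a difference between the reactant and the product, each at its lowest located minimum: right-hand side less left-hand side; neither the kind of energy nor the level changes: each number is an electronic reaction energy at B3LYP-D3(BJ)/def2-SVP; lower means more negative or less positive, and a lower member is named only where the two differ by more than 1.0 kcal/mol; in the solvent model no structure is relaxed again: reactants and products stand as optimised in the gas phase.

Taken in the gas phase, the reaction energy is -7.5 kcal/mol in the cyanomethyl member's case and -3.8 kcal/mol in the 4-methoxyphenyl member's; the cyanomethyl member's reaction energy is the lower of the two, by 3.7 kcal/mol.

The cyanomethyl member has a reaction energy of -6.6 kcal/mol in a conductor-like polarizable continuum model of acetonitrile, the 4-methoxyphenyl member one of -2.9 kcal/mol; the difference comes to 3.7 kcal/mol, and the lower value belongs to the cyanomethyl member.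

Subtracting the cyanomethyl member's reaction energy from the 4-methoxyphenyl member's gives the energy of a formal exchange: the 4-methoxyphenyl member's reaction forwards, the cyanomethyl member's backwards.

The cyanomethyl member's reaction energy shifts by +0.9 kcal/mol between the gas phase and the conductor-like model of acetonitrile; the 4-methoxyphenyl member's shifts by +0.9 kcal/mol; the difference is +3.7 kcal/mol both times: unchanged to the tenth.

For 313 pairs from 264 reactions of the class, the median shift of a reaction energy is 0.9 kcal/mol in size, the median change of a difference 0.4 kcal/mol; eight in ten differences change by 0.8 kcal/mol or less; for the 232 pairs that can be ranked in the gas phase, the ranking in the conductor-like model of acetonitrile is the same in 218, reversed in none and too close to call in 14; this pair was itself counted.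

Given a further pair from this class, no correction is applied: the difference in the gas phase is taken over in the conductor-like model of acetonitrile, and eight times out of ten that misses by 0.8 kcal/mol or less; the ranking is kept in 218 of 232 ranked pairs; the 0.4 kcal/mol of a difference compares with 0.9 kcal/mol for a reaction energy on its own: at least double; what is measured is the change of medium, not the error of the continuum model.

In this pair the difference is the same to the tenth at both settings, within the rule's 0.8 kcal/mol; and the cyanomethyl member keeps the lower reaction energy from the gas phase to the conductor-like model of acetonitrile.

How often such an estimate holds was counted on some computed cases of the class; for further cases it may hold less often.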